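Which end of the triple bond in `Fc1c(F)c(F)c(C[C:1]#[CH:2])c(F)c1F` takes the sulfur when `C[S:9][OH:7]` adds across it? C1 is the inner alkyne carbon and carries the methylene group that links it to the pentafluorophenyl ring. C2 is the terminal carbon and carries one hydrogen. In the sulfur reagent, S9 holds a methyl group and O7, and O7 holds H7. The sulfur can bond to either alkyne carbon, and H7 then has to reach the other one.

One branch is drawn as `Fc1c(F)c(F)c(C[C:1]#[CH:2])c(F)c1F.C[S:9][OH:7]>>C[S@:9](/[CH:2]=[CH:1]/Cc1c(F)c(F)c(F)c(F)c1F)=[O:7]`. Here C2-S9 forms, C1-H7 forms and O7-H7 breaks, all in the same step, and the product is `C[S@@:9](=[O:7])/[CH:2]=[CH:1]/Cc1c(F)c(F)c(F)c(F)c1F`, with the sulfur on the chain end and the former H7 on C1. The other branch, `Fc1c(F)c(F)c(C[C:1]#[CH:2])c(F)c1F.C[S:9][OH:7]>>C[S@@:9]([C:1](Cc1c(F)c(F)c(F)c(F)c1F)=[CH2:2])=[O:7]`, exchanges the roles of the two carbons. C1-S9 forms, C2-H7 forms and O7-H7 breaks, again in the same step, and the product is `[CH2:2]=[C:1](Cc1c(F)c(F)c(F)c(F)c1F)[S@:9](C)=[O:7]`, where C2 ends as a terminal methylene group and the sulfur stands on C1. Both products have a double bond between C1 and C2, and the starting alkyne has a triple bond there. In both, the sulfur ends in a sulfoxide group, doubly bonded to O7 and still holding its methyl group. The two branches can be called the C2 branch and the C1 branch, after the carbon that receives the sulfur.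

Several questions are open. What do the two transition states look like? How high does each lie above the starting molecules? Do the two products differ in energy?

On the C2 branch the saddle point shows lengths of 1.47 Å for C1-H7 and 2.33 Å for C2-S9 and 1.14 Å for O7-H7 at the transition state of the sulfur at less substituted carbon path. On the C1 branch the optimised structure has lengths of 1.47 Å for C2-H7 and 2.37 Å for C1-S9 and 1.14 Å for O7-H7 at the transition state of the sulfur at more substituted carbon path.

Energies come next. What follows is electronic energy at ωB97M-V/def2-TZVP on geometries from B3LYP-D3(BJ)/def2-SVP in the gas phase wherever nothing else is named, with each barrier counted from the separated molecules. How high are the two barriers? Going from the sulfur at more substituted carbon path to the sulfur at less substituted carbon path raises the barrier in electronic energy above the separated molecules at ωB97M-V/def2-TZVP//B3LYP-D3(BJ)/def2-SVP in the gas phase by 3.8 kcal/mol, from 10.8 kcal/mol to 14.6 kcal/mol. The sulfur at more substituted carbon path is favoured over the sulfur at less substituted carbon path, of the paths computed.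

Attention now turns to the transition states themselves. By bond order is meant the Wiberg bond order in the IAO basis, at B3LYP-D3(BJ)/def2-SVP. How far has the transfer of H7 come on each branch? At the transition state of the sulfur at less substituted carbon path, O7-H7 and C1-H7 are about equally far along. At the transition state of the sulfur at more substituted carbon path, O7-H7 and C2-H7 are about equally far along. And the overall progress of the reacting bonds? The two paths are about the same in the O7-H7 distance, the mean share of their change in bond order that the three forming and breaking bonds have made and the synchronicity, all at the transition state. The sulfur-carbon contacts stand as C2-S9 measuring 2.33 Å at the transition state of the sulfur at less substituted carbon path and C1-S9 measuring 2.37 Å at the transition state of the sulfur at more substituted carbon path.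

Now the products. The reaction energy in electronic energy between the separate, relaxed molecules of the two sides at ωB97M-V/def2-TZVP//B3LYP-D3(BJ)/def2-SVP in the gas phase on the sulfur at more substituted carbon path, -32.6 kcal/mol, and that on the sulfur at less substituted carbon path, -32.1 kcal/mol, are about the same. A second pair of barriers stands beside these: the barrier in electronic energy above the separated molecules at B3LYP-D3(BJ)/def2-SVP in the gas phase on the sulfur at less substituted carbon path, 8.2 kcal/mol, is higher than that on the sulfur at more substituted carbon path, 4.2 kcal/mol.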